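A carbonyl group at one end of a short chain and a methyl group at the other are the places to look at in this drawing: `N[C:7](C(O)C[CH3:5])=[O:2]>>N[C:7]1([OH:2])C(O)C[CH2:5]1`. In this step, as in every member of its class, a carbon-carbon bond forms, a hydrogen-oxygen bond forms, a carbon-hydrogen bond breaks and a carbon-oxygen double bond becomes a single bond; the members are steps that start from one molecule, all from two public data sets and recomputed here. In the steps of one class the same bonds change and the same ones share an atom; the members have at most 10 non-hydrogen atoms.

The reactant is one neutral open-chain molecule of four carbons, with an amide group at one end and a methyl group at the other. C7 is the amide carbon. It bears the amino group, the double-bonded O2 and a chain carbon that carries a hydroxyl group. That hydroxyl-bearing carbon is joined through one methylene group to C5. C5 is the methyl carbon at the other end of the chain, and H5 is one of its three hydrogens.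

The hydrogen H5 changes partners: C5-H5 breaks and O2-H5 forms. In the same step C5-C7 forms, and C7-O2 drops to a single bond. At the saddle point the reacting atoms C5, H5, O2 and C7 form a ring of four atoms.

The product is a ring of four carbons. In it C7 bears the amino group and a new hydroxyl group made up of O2 and the former H5, and C5 is a ring methylene group bonded to C7.

The two barriers told here count from the minimum at the reactant end of the path; in this class one molecule passes through the saddle point; all at B3LYP-D3(BJ)/def2-SVP, geometries and harmonic frequencies too, as an ideal gas at 298.15 K and 1 atm. To reach a free energy of activation the electronic barrier is corrected for zero-point energy, for thermal enthalpy and, through minus the temperature times its change, for entropy. This step's barrier goes from 85.2 kcal/mol in electronic energy to 82.8 kcal/mol in free energy: by -2.4 kcal/mol. -2.3 kcal/mol is the median correction over 96 of the class's steps, and -3.3 kcal/mol to -1.1 kcal/mol holds four in five of them; the step told here lies inside that range. For a further step of the class: its electronic barrier less 2.3 kcal/mol, margin 1.2 kcal/mol: enough in at least four of five counted steps. Here: 85.2 kcal/mol less 2.3 kcal/mol leaves 82.9 kcal/mol, against 82.8 kcal/mol computed: 0.1 kcal/mol apart, inside the margin.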